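`C[C:5](=[O:3])[O:4][C@@H:6](c1ccoc1)[CH3:8]>>C[C:5]([OH:3])=[O:4].c1cc([CH:6]=[CH2:8])co1`

`COC(=O)c1ccc([C@H:6]([CH3:8])[O:4][C:5](C)=[O:3])cc1>>COC(=O)c1ccc([CH:6]=[CH2:8])cc1.C[C:5](=[O:4])[OH:3]`

The two reactions drawn here belong to one class: read from left to right, each is an ester pyrolysis (syn elimination of an acid from a carboxylic or carbonic ester).

What stays the same in the 3-furyl member and the 4-(methoxycarbonyl)phenyl member: each molecule is an acetate ester. C6 carries one hydrogen and is bonded to the methyl carbon C8, to the ester oxygen O4 and to a ring. O4 is bonded to the carbonyl carbon C5, C5 is double-bonded to O3, and C5 also carries a methyl group. H8 is one of the three hydrogens on C8.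

The reacting atoms are the same in both reactions. H8-O3 forms, H8-C8 breaks and C6-O4 breaks. C8-C6 rises to a double bond. O4-C5 gains double-bond character, and C5-O3 drops to a single bond. At the transition state H8, O3, C5, O4, C6 and C8 form a ring of six atoms.

The one group that changes stands directly on C6, an atom that gives up its bond to O4. In the 3-furyl member it is a furan, a five-membered ring with one ring oxygen, joined to C6 through a ring carbon that is not next to that oxygen. In the 4-(methoxycarbonyl)phenyl member it is a benzene ring, and the methoxycarbonyl group sits further off, on the ring carbon opposite the one bonded to C6.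

Each reaction gives acetic acid, with the former H8 now on O3, plus an alkene: a furan bearing a vinyl group for the 3-furyl member, and a benzene ring bearing a vinyl group opposite the methoxycarbonyl group for the 4-(methoxycarbonyl)phenyl member.

Either member's barrier starts from the reactant at its lowest located minimum; which barrier is the lower is said only for gaps over 1.0 kcal/mol; both levels use one set of geometries, optimised at B3LYP-D3(BJ)/def2-SVP; the barriers are given in electronic energy, in the gas phase.

At M06-2X/def2-TZVP the calculation gives 51.1 kcal/mol for the 3-furyl member and 52.7 kcal/mol for the 4-(methoxycarbonyl)phenyl member: the 3-furyl member has the lower barrier, by 1.6 kcal/mol.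

The barriers at ωB97M-V/def2-TZVP are 48.4 kcal/mol for the 3-furyl member and 50.0 kcal/mol for the 4-(methoxycarbonyl)phenyl member, a gap of 1.6 kcal/mol with the 3-furyl member as the lower.

The change from M06-2X/def2-TZVP to ωB97M-V/def2-TZVP moves the 3-furyl member's barrier by -2.7 kcal/mol and the 4-(methoxycarbonyl)phenyl member's by -2.7 kcal/mol; the gap, the 4-(methoxycarbonyl)phenyl member's barrier less the 3-furyl member's, stays at +1.6 kcal/mol: unchanged to the tenth.

Across 154 counted pairs of 164 reactions in this class, a barrier's move has a median size of 2.5 kcal/mol, a gap's move one of 0.3 kcal/mol, and eight of ten gaps move by no more than 0.8 kcal/mol; the order that is called at M06-2X/def2-TZVP, in 100 pairs, stands at ωB97M-V/def2-TZVP in 98, is turned round in none and is too close to call in 2; the count takes in this pair too.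

With a further pair of the class in view, the gap at M06-2X/def2-TZVP carries over to ωB97M-V/def2-TZVP as it is, within 0.8 kcal/mol in eight cases of ten; a barrier by itself moves by 2.5 kcal/mol in the median, at least twice as far as a gap (0.3 kcal/mol); these numbers are on the change of level alone, not on how true either level is.

For this pair the gap's move is 0.0 kcal/mol: within the 0.8 kcal/mol that covers eight cases of ten; the order of the two holds, with the 3-furyl member the lower at M06-2X/def2-TZVP as at ωB97M-V/def2-TZVP.

How often such an estimate holds was counted on some computed cases of the class; for further cases it may hold less often.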